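Two bonds have to be made in `[CH:4]#[N+:1][NH-:2].C[Si](C)(C)O[CH:5]=[CH2:3]>>C[Si](C)(C)O[C@H:5]1[CH:4]=[N:1][NH:2][CH2:3]1`: C4-C5 and N2-C3. Nothing is cut outright as drawn. C4-N1 goes from a triple bond to a double bond, and C5-C3 drops to a single bond.

Take the left-hand partner atom by atom. C4 is a carbon with one hydrogen, triply bonded to N1. N1 carries the plus charge as drawn, and N2, on its other side, carries the minus charge and one hydrogen. So this is a chain of three heavy atoms whose ends are C4 and N2. The other partner is a vinyl ether with a trimethylsilyl group on its oxygen: C5 and C3 are the two carbons of the double bond. C5 holds one hydrogen and the oxygen that leads to silicon, and C3 is the methylene end with two hydrogens.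

Now pair up the ends. The drawn product joins C4 to C5, the oxygen-bearing carbon, and N2 to C3, the methylene end. When you write the product down, the silyloxy group stands next to the carbon of the new carbon-nitrogen double bond, and the methylene stands on the nitrogen that keeps its hydrogen.

Count around the product and you get a five-membered ring: C5, C4, N1, N2, C3. Both formal charges are gone from the drawing. N1 is now a neutral nitrogen in the double bond to C4, and N2 is a neutral ring nitrogen that still holds its hydrogen. No hydrogen changes place, and the trimethylsilyl group stays on its oxygen. C5 now has hydrogen, oxygen, C4 and C3 around it, and the product is drawn with one configuration there.

At the saddle point the reacting atoms form a ring of five atoms: the three of the chain and the two of the double bond. How high is the pass between these partners and that ring?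

No structure was relaxed in a solvent: each number there rests on single points at the gas-phase geometries and is set against the gas phase; energies are electronic, at B3LYP-D3(BJ)/def2-SVP, the barrier counted from the complex of the two partners; 0.5 kcal/mol or less counts as about the same. The calculation finds a barrier of 12.8 kcal/mol in the gas phase for this ring closure. With the conductor-like model, acetonitrile raises the barrier by 1.6 kcal/mol; toluene raises it by 0.9 kcal/mol. With SMD, acetonitrile raises the barrier by 0.8 kcal/mol; toluene leaves it unchanged to the tenth of a kcal/mol: the second counts as about the same as in the gas phase. For toluene SMD leaves the barrier 0.9 kcal/mol below the conductor-like model's, the larger of the two gaps between the models. The charges are IAO charges. The labelled atoms are C4, N1 and N2 of the three-atom chain and C5 and C3 of the vinyl group; at them C4-C5 and N2-C3 form, C4-N1 goes from triple to double as drawn, and C5-C3 drops to a single bond. Signs aside, the labelled atoms bear 0.27 e less charge at the transition state than at the reactant end of the path. In every 100 steps computed alike whose labelled atoms bear over 0.10 e less charge, signs aside, at the transition state, acetonitrile in the conductor-like model lowers the barrier in 31, raises it in 33 and leaves it about the same in 36: this step belongs to the 33 with the higher barrier; in SMD acetonitrile raises this step's barrier.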